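In `CC(C)C[Si:8](C)(C)[CH2:1][C:5]#[N:4]>>CC(C)C[Si:8](C)(C)[N:4]=[C:5]=[CH2:1]`, the bond Si8-N4 has to be made and the bond Si8-C1 has to be broken. The step drawn here, read from left to right, is a 1,3 shift of silicon from carbon to nitrogen in alpha-silyl nitriles. Si8 keeps its two methyl groups and its isobutyl group, and only its link to the chain moves, from C1 at one end to N4 at the other. Between those two atoms, C1-C5 rises to a double bond, while C5-N4 is drawn triple in the reactant and double in the product.

The saddle point and the minima on both sides were optimised at B3LYP-D3(BJ)/def2-SVP in gas phase, and every other level named here is a single point on those geometries. How high is the saddle point at the level of the optimisation? How far does that number differ from level to level? What reaction energy goes with each level?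

Unless something else is named, an energy here is an electronic energy at B3LYP-D3(BJ)/def2-SVP in the gas phase and a barrier is counted from the reactant at its lowest located minimum. For the level of the optimisation, the calculation has a barrier of 54.4 kcal/mol at B3LYP-D3(BJ)/def2-SVP in the gas phase, in electronic energy, above the reactant at its lowest located minimum. The first single point yields a barrier of 54.7 kcal/mol at B3LYP/6-31G(d)//B3LYP-D3(BJ)/def2-SVP in the gas phase, in electronic energy, above the reactant at its lowest located minimum. The second yields a barrier of 52.2 kcal/mol at B3LYP-D3(BJ)/def2-TZVP//B3LYP-D3(BJ)/def2-SVP in the gas phase, in electronic energy, above the reactant at its lowest located minimum. With a different functional name on the same basis set as the optimisation, the saddle point stands at a barrier of 53.6 kcal/mol at PBE0-D3(BJ)/def2-SVP//B3LYP-D3(BJ)/def2-SVP in the gas phase, in electronic energy, above the reactant at its lowest located minimum. The next single point brings a barrier of 57.2 kcal/mol at ωB97X-D/def2-SVP//B3LYP-D3(BJ)/def2-SVP in the gas phase, in electronic energy, above the reactant at its lowest located minimum. The last one brings a barrier of 51.9 kcal/mol at ωB97M-V/def2-TZVP//B3LYP-D3(BJ)/def2-SVP in the gas phase, in electronic energy, above the reactant at its lowest located minimum.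

Now the reaction energies, in the same order of levels. The step as drawn carries a 7.0 kcal/mol reaction energy at B3LYP-D3(BJ)/def2-SVP in the gas phase, in electronic energy, between the reactant and the product, each at its lowest located minimum. The first single point gives it an 8.4 kcal/mol reaction energy at B3LYP/6-31G(d)//B3LYP-D3(BJ)/def2-SVP in the gas phase, in electronic energy, between the reactant and the product, each at its lowest located minimum. The second gives it a 5.9 kcal/mol reaction energy at B3LYP-D3(BJ)/def2-TZVP//B3LYP-D3(BJ)/def2-SVP in the gas phase, in electronic energy, between the reactant and the product, each at its lowest located minimum. The third gives it an 8.0 kcal/mol reaction energy at PBE0-D3(BJ)/def2-SVP//B3LYP-D3(BJ)/def2-SVP in the gas phase, in electronic energy, between the reactant and the product, each at its lowest located minimum. The fourth gives it a 9.7 kcal/mol reaction energy at ωB97X-D/def2-SVP//B3LYP-D3(BJ)/def2-SVP in the gas phase, in electronic energy, between the reactant and the product, each at its lowest located minimum. The fifth gives it an 8.7 kcal/mol reaction energy at ωB97M-V/def2-TZVP//B3LYP-D3(BJ)/def2-SVP in the gas phase, in electronic energy, between the reactant and the product, each at its lowest located minimum.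

That leaves the barriers, each placed beside the level of the optimisation, one single point at a time. For the first, set against B3LYP-D3(BJ)/def2-SVP, B3LYP/6-31G(d)//B3LYP-D3(BJ)/def2-SVP moves the barrier, counted from the reactant at its lowest located minimum, by 0.3 kcal/mol: the two values count as about the same; both barriers are in electronic energy in the gas phase. For the second, set against B3LYP-D3(BJ)/def2-SVP, B3LYP-D3(BJ)/def2-TZVP//B3LYP-D3(BJ)/def2-SVP lowers the barrier, counted from the reactant at its lowest located minimum, by 2.2 kcal/mol; both barriers are in electronic energy in the gas phase. For the third, set against B3LYP-D3(BJ)/def2-SVP, PBE0-D3(BJ)/def2-SVP//B3LYP-D3(BJ)/def2-SVP moves the barrier, counted from the reactant at its lowest located minimum, by 0.8 kcal/mol: the two values count as about the same; both barriers are in electronic energy in the gas phase. For the fourth, set against B3LYP-D3(BJ)/def2-SVP, ωB97X-D/def2-SVP//B3LYP-D3(BJ)/def2-SVP raises the barrier, counted from the reactant at its lowest located minimum, by 2.8 kcal/mol; both barriers are in electronic energy in the gas phase. For the fifth, set against B3LYP-D3(BJ)/def2-SVP, ωB97M-V/def2-TZVP//B3LYP-D3(BJ)/def2-SVP lowers the barrier, counted from the reactant at its lowest located minimum, by 2.5 kcal/mol; both barriers are in electronic energy in the gas phase.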